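A: Which bonds have to be made and broken in `[BH3-:3][NH3+:1].CCC[N:9]=[CH2:2]>>[BH2:3][NH2:1].CCC[NH:9][CH3:2]`, and between which atoms?

B: H1-N9 and H3-C2 form, while H1-N1 and B3-H3 break. As drawn, from left to right, this step is a transfer of two hydrogens from an amine borane to an imine. Take the left side. The amine borane `[BH3-:3][NH3+:1]` has boron B3 joined to nitrogen N1, with a formal negative charge on B3 and a formal positive charge on N1. Each of these two atoms carries three hydrogens: H3 is one of those on B3, and H1 is one of those on N1. The imine `[CH2:2]=[N:9]CCC` has a double bond between C2 and N9; C2 is a methylene end, and N9 carries a propyl chain. H1 passes from N1 to N9, and H3 passes from B3 to C2. C2-N9 drops to a single bond. On the right, one product, `[BH2:3][NH2:1]`, has two hydrogens on B3 and two on N1, and neither atom carries a formal charge. The other product, `CCC[NH:9][CH3:2]`, is an amine: N9 bears the former H1, the propyl chain and C2, and C2 is a methyl carbon holding the former H3.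

Electronic energies in the gas phase are used throughout; each reaction energy is taken between the separate, relaxed molecules of the two sides; one set of geometries, optimised at B3LYP-D3(BJ)/def2-SVP, serves both levels. This step's reaction energy is -31.9 kcal/mol at M06-2X/def2-TZVP and -30.8 kcal/mol at ωB97M-V/def2-TZVP; that is a shift of +1.1 kcal/mol. In this class, with 127 steps counted, shifts run from +0.8 kcal/mol to +1.6 kcal/mol in eight cases of ten, with a median of +1.2 kcal/mol; among those counted, this step lies inside that span. As to a further step of the class, its reaction energy at M06-2X/def2-TZVP plus 1.2 kcal/mol stands for the one at ωB97M-V/def2-TZVP, allowing 0.4 kcal/mol, as far as that span reaches from the median; that margin is on the change of level alone. On this step: -31.9 kcal/mol plus 1.2 kcal/mol gives -30.7 kcal/mol, where ωB97M-V/def2-TZVP gives -30.8 kcal/mol, 0.1 kcal/mol away, inside the margin.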